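Draw the two reactions side by side and begin with the partner they share, `FC(F)(F)/[CH:5]=[CH:2]/[CH:9]=[CH2:7]`: a four-carbon chain with the trifluoromethyl group on its end carbon C5 and a methylene end at C7. The aldehyde is what changes. The fluoro member brings `FC[CH:1]=[O:8]` and the 4-bromophenyl member brings `Brc1ccc(C[CH:1]=[O:8])cc1`. In both, the aldehyde carbon is C1 and its oxygen is O8. The varied group hangs on the methylene carbon next to C1: a fluorine in one member, a 4-bromophenyl ring in the other. That places the change one atom away from C1, on no atom that gains a bond. For the fluoro member the whole reaction is drawn as `FC(F)(F)/[CH:5]=[CH:2]/[CH:9]=[CH2:7].FC[CH:1]=[O:8]>>FC[C@H:1]1[C@@H:5](C(F)(F)F)[CH:2]=[CH:9][CH2:7][O:8]1`. C5-C1 forms, C7-O8 forms, and a six-membered ring with one oxygen in it closes. Inside the chain, C2-C9 gains double-bond character, while C5-C2 and C9-C7 drop to a single bond. C1-O8 drops to a single bond as well.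

The forecaster reasoned that the inductive pull of the fluorine would make C1 a better acceptor for the new bond from C5. It expected the small fluorine to cost little in the endo approach. The forecaster judged that the aryl ring would activate the carbonyl less, with the methylene weakening the effect of the bromine. It thought any help from contact between the ring and the diene would fall short of that electronic advantage. The forecaster expected the fluoro member to have the lower barrier, and it guessed a size for the gap.

What follows is electronic energy at ωB97M-V/def2-TZVP on geometries from B3LYP-D3(BJ)/def2-SVP in the gas phase, with each barrier counted from the separated molecules, wherever nothing else is named. The blind forecast that the fluoro member would have the lower barrier does not hold: the barrier in electronic energy above the separated molecules at ωB97M-V/def2-TZVP//B3LYP-D3(BJ)/def2-SVP in the gas phase for the fluoro member, 23.6 kcal/mol, is higher than that for the 4-bromophenyl member, 22.2 kcal/mol. The blind forecast of 1.5 kcal/mol for the gap by which the fluoro member would lie below the other, both barriers taken in electronic energy above the separated molecules at ωB97M-V/def2-TZVP//B3LYP-D3(BJ)/def2-SVP in the gas phase, came out 2.9 kcal/mol too large. Read from the change itself, with fluorine in place of the 4-bromophenyl ring beside C1, the barrier in electronic energy above the separated molecules at ωB97M-V/def2-TZVP//B3LYP-D3(BJ)/def2-SVP in the gas phase of the fluoro member lies 1.4 kcal/mol above that of the 4-bromophenyl member.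

Now the two transition states, where the reacting atoms form a ring of six atoms in the endo shape. The bond to ask about is C5-C1, which ends at the carbon beside the varied group, and then C7-O8. Bond orders are Wiberg bond orders in the IAO basis and charges are IAO charges, at B3LYP-D3(BJ)/def2-SVP. The two members are about the same in the share of its change in bond order that C5-C1 has made, the share of its change in bond order that C7-O8 has made, the charge on C5, the charge on C7, the charge on C1 and the charge on O8, all at the transition state. As for position along the path, the transition state is central in both members.

At the product end of the step, the reaction energy in electronic energy between the separate, relaxed molecules of the two sides at ωB97M-V/def2-TZVP//B3LYP-D3(BJ)/def2-SVP in the gas phase for the 4-bromophenyl member, -27.0 kcal/mol, is higher than that for the fluoro member, -28.4 kcal/mol. For one more look at the two barriers, the barrier in electronic energy above the separated molecules at B3LYP-D3(BJ)/def2-SVP in the gas phase for the fluoro member, 16.5 kcal/mol, is higher than that for the 4-bromophenyl member, 14.8 kcal/mol.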